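`Fc1ccc([C:8]([CH:9]=[CH2:5])=[CH2:6])cc1.FC[CH:3]=[O:4]`

Look first at what sits on the reacting atoms. In the diene, C8 carries the fluorophenyl group and is double-bonded to C6, a methylene end. C8 is also joined to C9, which bears one hydrogen and is double-bonded to C5, the second methylene end. In the aldehyde, C3 carries the fluoromethyl group and is double-bonded to O4. Here is the step as drawn: `Fc1ccc([C:8]([CH:9]=[CH2:5])=[CH2:6])cc1.FC[CH:3]=[O:4]>>FC[C@@H:3]1[CH2:5][CH:9]=[C:8](c2ccc(F)cc2)[CH2:6][O:4]1`

What must change? Read the two sides against each other. C5-C3 forms and C6-O4 forms, so two new bonds link the molecules. C3-O4 drops to a single bond, C8-C6 and C5-C9 each drop to a single bond, and C9-C8 rises to a double bond. The product holds a ring of six atoms: O4, C3, C5, C9, C8 and C6. The step drawn here, read from left to right, is a hetero-Diels-Alder reaction of a diene with a heterodienophile.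

At the saddle point the reacting atoms form a ring of six atoms, and the shape is exo. That saddle point and the minima on both sides were optimised at B3LYP-D3(BJ)/def2-SVP in the gas phase. Every other level you meet here is a single point on those geometries. So what is open? How high is the barrier at the geometry's own level, and how far does the number differ at each of the others? What do the same levels give for the reaction energy?

One convention comes before any number: unless something else is named, barriers are counted from the separated molecules and given in electronic energy, in the gas phase, at B3LYP-D3(BJ)/def2-SVP.

Take the shifts before the barriers themselves. In the calculation, at B3LYP-D3(BJ)/def2-SVP, in electronic energy, the D3(BJ) dispersion term lowers the barrier, counted from the separated molecules, by 6.4 kcal/mol. What does M06-2X/6-31G(d) do to the barrier? With B3LYP-D3(BJ)/def2-SVP as the reference, M06-2X/6-31G(d)//B3LYP-D3(BJ)/def2-SVP gives a barrier, counted from the separated molecules, that is 2.2 kcal/mol higher, in electronic energy in the gas phase. And M06-2X/6-311+G(d,p), with the same name in front and another basis set behind it? With B3LYP-D3(BJ)/def2-SVP as the reference, M06-2X/6-311+G(d,p)//B3LYP-D3(BJ)/def2-SVP gives a barrier, counted from the separated molecules, that is 5.1 kcal/mol higher, in electronic energy in the gas phase. Now you turn to ωB97X-D/6-311+G(d,p). Here, with B3LYP-D3(BJ)/def2-SVP as the reference, ωB97X-D/6-311+G(d,p)//B3LYP-D3(BJ)/def2-SVP gives a barrier, counted from the separated molecules, that is 6.8 kcal/mol higher, in electronic energy in the gas phase. What about ωB97X-D/def2-TZVP? For that one, with B3LYP-D3(BJ)/def2-SVP as the reference, ωB97X-D/def2-TZVP//B3LYP-D3(BJ)/def2-SVP gives a barrier, counted from the separated molecules, that is 7.9 kcal/mol higher, in electronic energy in the gas phase.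

Where do the barriers themselves stand, in the same order? You begin with a barrier that comes to 16.5 kcal/mol above the separated molecules, in electronic energy at B3LYP-D3(BJ)/def2-SVP in the gas phase. Next stands a barrier that comes to 22.9 kcal/mol above the separated molecules, in electronic energy at B3LYP/def2-SVP//B3LYP-D3(BJ)/def2-SVP in the gas phase. Then comes a barrier that comes to 18.7 kcal/mol above the separated molecules, in electronic energy at M06-2X/6-31G(d)//B3LYP-D3(BJ)/def2-SVP in the gas phase. The entry after that is a barrier that comes to 21.6 kcal/mol above the separated molecules, in electronic energy at M06-2X/6-311+G(d,p)//B3LYP-D3(BJ)/def2-SVP in the gas phase. The calculation continues with a barrier that comes to 23.3 kcal/mol above the separated molecules, in electronic energy at ωB97X-D/6-311+G(d,p)//B3LYP-D3(BJ)/def2-SVP in the gas phase. The list closes with a barrier that comes to 24.4 kcal/mol above the separated molecules, in electronic energy at ωB97X-D/def2-TZVP//B3LYP-D3(BJ)/def2-SVP in the gas phase.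

Now the two ends of the step, the separate molecules and the product, in that same order of levels. You begin with a reaction energy that comes to -32.1 kcal/mol between the separate, relaxed molecules of the two sides, in electronic energy at B3LYP-D3(BJ)/def2-SVP in the gas phase. Next stands a reaction energy that comes to -27.2 kcal/mol between the separate, relaxed molecules of the two sides, in electronic energy at B3LYP/def2-SVP//B3LYP-D3(BJ)/def2-SVP in the gas phase. Then comes a reaction energy that comes to -37.8 kcal/mol between the separate, relaxed molecules of the two sides, in electronic energy at M06-2X/6-31G(d)//B3LYP-D3(BJ)/def2-SVP in the gas phase. The entry after that is a reaction energy that comes to -32.4 kcal/mol between the separate, relaxed molecules of the two sides, in electronic energy at M06-2X/6-311+G(d,p)//B3LYP-D3(BJ)/def2-SVP in the gas phase. The computed series continues with a reaction energy that comes to -30.4 kcal/mol between the separate, relaxed molecules of the two sides, in electronic energy at ωB97X-D/6-311+G(d,p)//B3LYP-D3(BJ)/def2-SVP in the gas phase. It closes with a reaction energy that comes to -29.9 kcal/mol between the separate, relaxed molecules of the two sides, in electronic energy at ωB97X-D/def2-TZVP//B3LYP-D3(BJ)/def2-SVP in the gas phase.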